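In `C[N:6](C)[C@:3]1(CC2CCC2)[N:9]=[N:4]1>>C[N:6](C)[C:3]CC1CCC1.[N:9]#[N:4]`, what becomes of the bonds C3-N9, C3-N4 and N9-N4, and what does the barrier of the step come to?

The step drawn here, read from left to right, is a loss of dinitrogen from a diazirine to a carbene.

C3-N9 and C3-N4 break, and these are the two bonds lost in this step. N9-N4 rises to a triple bond. No pair of atoms that stands unbonded in the reactant is joined in the products, so the drawn change at N9-N4 is the one gain in bonding between the two sides of the arrow.

The reactant `C[N:6](C)[C:3]1(CC2CCC2)[N:9]=[N:4]1` is built around a three-membered ring of one carbon and two nitrogen atoms, with a double bond between the two nitrogens. The ring carbon is C3, and the ring nitrogens are N9 and N4. In `C[N:6](C)[C@:3]1(CC2CCC2)[N:9]=[N:4]1`, C3 has four neighbours: N9, N4, N6 and a methylene carbon, and it bears no hydrogen. N6 is the nitrogen of a dimethylamino group: it carries two methyl groups, and C3 is its third neighbour. The methylene carbon has no label of its own and links C3 to a cyclobutane ring, a saturated ring of four carbons. N9 and N4 carry no substituent beyond their ring bonds.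

Two molecules stand on the right of the arrow. `[N:9]#[N:4]` is dinitrogen, the pair N9 and N4 joined by their triple bond. `C[N:6](C)[C:3]CC1CCC1` is the carbene, in which C3 now bears two substituents: N6 and the methylene carbon.

B3LYP-D3(BJ)/def2-SVP for energies, geometries and harmonic frequencies alike, an ideal gas at 298.15 K and 1 atm; in this class one molecule passes through the saddle point, and barriers count from the reactant at its lowest located minimum.

Added here are the changes in zero-point energy and thermal enthalpy and the entropy term, which is minus the temperature times the change in entropy.

The barrier goes from 17.2 kcal/mol in electronic energy to 15.4 kcal/mol in free energy: by -1.8 kcal/mol.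

One molecule keeps its translation and nearly all its rotation: the entropy term alone comes to -0.3 kcal/mol.

53 reactions of the class are counted: their median correction is -2.1 kcal/mol, and four of five run from -2.8 kcal/mol to -1.3 kcal/mol; here it lies inside that range.

Taking 2.1 kcal/mol off the electronic barrier of each of these reactions gave the one in free energy to within 0.8 kcal/mol in at least four cases in five: the margin to keep.

Here: 15.1 kcal/mol with the median correction, 15.4 kcal/mol by the calculation: 0.3 kcal/mol apart, inside the margin.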